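`O=[C:6]=[CH:2]F.CC(C)[CH:4]=[O:8]>>CC(C)[C@H:4]1[C@H:2](F)[C:6](=O)[O:8]1`

`C[Si](C)(C)[CH:2]=[C:6]=O.CC(C)[CH:4]=[O:8]>>CC(C)[C@H:4]1[C@H:2]([Si](C)(C)C)[C:6](=O)[O:8]1`

The two reactions shown share their class: either one, taken from left to right as drawn, is a [2+2] cycloaddition of a ketene with a carbonyl compound to a beta-lactone.

One group changes between the two structures: the fluoro member has a fluorine atom on C2, and the trimethylsilyl member has a trimethylsilyl group, attached through silicon, on C2. On the left-hand side of each reaction stand two separate molecules, a ketene and a carbonyl compound common to both members, an aldehyde with an isopropyl group on C4. In the ketene, C2 is doubly bonded to C6, and C6 is doubly bonded to its oxygen; in the aldehyde, C4 is doubly bonded to O8. On the right-hand side stands one molecule, a beta-lactone with a four-membered ring. The ring atoms are, in order, C2, C4, O8 and C6. The right-hand side has two bonds that the left-hand side has not: C2-C4 forms, and C6-O8 forms. No pair of atoms bonded on the left-hand side is parted on the right-hand side. C2-C6 drops to a single bond, and C4-O8 drops to a single bond. The changed group stands on C2 on both sides, directly on an atom whose bonds change: on the left-hand side at one end of C2-C6, on the right-hand side on the ring carbon between C4 and C6.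

Structures are not part of the comparison: reactants and products are those optimised at B3LYP-D3(BJ)/def2-SVP for both levels; which member has the lower, that is the more negative, reaction energy is said only for differences above 1.0 kcal/mol; what is compared throughout is the electronic reaction energy in the gas phase; either member's reaction energy is a difference between the separate, relaxed molecules of the two sides: right-hand side less left-hand side. At B3LYP/def2-SVP the reaction energy of the fluoro member is -40.3 kcal/mol and that of the trimethylsilyl member -19.5 kcal/mol: a difference of 20.8 kcal/mol, and the fluoro member lies lower. The fluoro member's reaction energy at B3LYP-D3(BJ)/def2-SVP amounts to -44.5 kcal/mol, the trimethylsilyl member's to -26.8 kcal/mol: a difference of 17.7 kcal/mol, and the fluoro member lies lower. The difference, the trimethylsilyl member's reaction energy less the fluoro member's, is itself a reaction energy: that of a formal exchange, the trimethylsilyl member's reaction run forwards and the fluoro member's run backwards. From B3LYP/def2-SVP to B3LYP-D3(BJ)/def2-SVP, -4.2 kcal/mol is the shift of the fluoro member's reaction energy and -7.3 kcal/mol that of the trimethylsilyl member's; the difference reads +20.8 kcal/mol at B3LYP/def2-SVP and +17.7 kcal/mol at B3LYP-D3(BJ)/def2-SVP and so changes by 3.1 kcal/mol. For this class the count runs over 461 pairs, which draw on 357 reactions: a pair's difference changes by a median of 0.9 kcal/mol, against 5.4 kcal/mol for a reaction energy alone, both as sizes; in eight pairs out of ten the change is 1.5 kcal/mol or less; of 396 pairs with a lower member at B3LYP/def2-SVP, that member is still the lower at B3LYP-D3(BJ)/def2-SVP in 379, the other one in none, and the call is too close in 17; that count includes this pair. For a pair of the class that was not counted, take the difference at B3LYP-D3(BJ)/def2-SVP to be its value at B3LYP/def2-SVP: within 1.5 kcal/mol of that value eight times out of ten; in 379 of the 396 ranked pairs the lower member stays the same; one reaction energy alone shifts by 5.4 kcal/mol in the median, at least double the 0.9 kcal/mol of a difference; the accuracy of either level is not what these counts test. Held against that rule, this pair's difference changes by 3.1 kcal/mol, outside the rule's 1.5 kcal/mol; the fluoro member stays the lower member, at B3LYP/def2-SVP and at B3LYP-D3(BJ)/def2-SVP.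

How often such an estimate holds was counted on some computed cases of the class; for further cases it may hold less often.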